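Shown the step `O=C(Cn1nncc1C[OH:7])NCc1ccccc1.Cn1cc[n+:1]([C:8](C)=O)c1.CC(C)C(=O)[O-:6]>>C[C:8](=O)[O:7]Cc1cnnn1CC(=O)NCc1ccccc1.CC(C)C(=O)[OH:6].Cn1cc[n:1]c1`, the forecaster pictured a tight ion pair in the gas phase. That pair was thought to be held by electrostatic attraction between the carboxylate and the cationic ring. The forecaster was given the drawings, the bonds that change, the method and what was asked, but no number.

What happens here is an acyl transfer from an acyl imidazolium ion to an alcohol, with a carboxylate taking the proton. In the substrate, the hydroxyl group O7-H7 is bonded through a methylene carbon to the triazole ring. In the acetyl methylimidazolium, the acetyl carbon C8 is bonded to the ring nitrogen N1, which bears the formal positive charge. The isobutyrate bears its negative charge on O6. Between reactants and products, O7-C8 forms and H7-O6 forms, while C8-N1 breaks and O7-H7 breaks.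

Some of the binding in the ion pair would have to be paid for in reaching the transition state. The forecaster judged C8 exceptionally electrophilic because the positively charged ring nitrogen would be an excellent leaving group. The alcohol was thought to be a good nucleophile, polarised by the carboxylate. Bringing O7 onto C8 while O6 stayed near H7 should add a cost of its own, and the triazole ring should make the alcohol slightly less nucleophilic. The forecaster concluded that the barrier would be set by these costs against that reactivity.

For the proton, the forecaster reasoned that an alkoxide would be a stronger base than a carboxylate. H7 would stay on O7 if no bond to C8 were forming. With a bond growing to C8, O7 should take on oxonium character and become much more acidic, and that should push the proton towards O6. A carboxylate in a contact pair was also thought to be a strong base. The forecaster expected H7 to be in flight past the midpoint and closer to O6 than to O7.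

The neural network potential OrbMol v2 produced energies and structures. The potential was fitted to ωB97M-V with def2-TZVPD. A small network taught on like steps at the potential's target DFT level adjusted the electronic energies and left the geometries unchanged. Gas-phase electronic energy is meant, measured from the reactant-side minimum; at the reactant end the molecules form one complex. Overall this step has a reaction energy that comes to -20.7 kcal/mol between the minima at either end, the products lying together as one complex. The calculation yields a 7.1 kcal/mol barrier, and the blind forecast of 10.0 kcal/mol for the barrier ended up 2.9 kcal/mol too high. A single arrangement and conformer of the partners was followed, and a lower one may exist.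

The computed saddle point shows an O7-C8 separation of 1.93 Å at the saddle point and C8-N1 at 1.53 Å in the transition structure. For comparison, the same two bonds stand as O7-C8 at 1.36 Å at the path's product end and C8-N1 at 1.47 Å at the path's reactant end. Bond orders are of Wiberg's kind, by GFN2-xTB. The heavy-atom bonds carry O7-C8 with a bond order of 0.35 in the transition state and C8-N1 with a bond order of 0.81.

Two reference values frame the proton: O7-H7 at 1.00 Å at the path's reactant end and H7-O6 at 0.98 Å at the path's end. Bond orders at H7 stand as H7-O6 with a bond order of 0.44 at the transition state and O7-H7 with a bond order of 0.39. In the computed structure the bond to O6 appears as H7-O6 at 1.19 Å in the transition state; the forecast of 1.15 Å for H7-O6 lay 0.04 Å too short. On the O7 side stands O7-H7 at 1.22 Å at the transition state, and the guess of 1.28 Å for O7-H7 proved 0.06 Å too long. The electronic energies include no zero-point energy, and a hydrogen moves in this step. The path ends with the imidazole off the carbon, and a shallow adduct in between cannot be ruled out at the reference level.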